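The bonds to be made and broken are read from the drawn reaction, `[CH:6]#[N+:7][S-:9].C/[CH:4]=[N:2]/C>>C[C@@H:4]1[CH:6]=[N:7][S:9][N:2]1C`. The step drawn here, read from left to right, is a 1,3-dipolar cycloaddition of a nitrile sulfide to an imine. This way round is one of two ways in which these two partners could add; calculation alone does not settle which way such partners take in an experiment. Two bonds form: C6-C4 and S9-N2. C6-N7 drops from a triple to a double bond, and C4-N2 drops to a single bond; no pair of atoms bonded on the left stands unbonded on the right. The nitrile sulfide `[CH:6]#[N+:7][S-:9]` is a chain of three non-hydrogen atoms, C6, N7 and S9, with a formal positive charge on N7 and a formal negative charge on S9; C6 carries a hydrogen. The imine `C/[CH:4]=[N:2]/C` has a methyl group and a hydrogen on C4 and a methyl group on N2, and the two methyl groups are drawn trans across the double bond. The product `C[C@@H:4]1[CH:6]=[N:7][S:9][N:2]1C` is one neutral molecule with a five-membered ring of two carbons, two nitrogens and one sulfur. In this ring, N7 and S9 carry no formal charge. C4 is a stereocentre there, drawn as one configuration. The class is one in which two molecules become one; the geometries, the harmonic frequencies and the energies all come from one level, B3LYP-D3(BJ)/def2-SVP in the gas phase; the two reaction energies told here are taken between the separate, relaxed molecules of the two sides, as the product side's energy less the reactant side's; free energies are for ideal gases at 298.15 K, each species at 1 atm. For this step the calculation gives a reaction energy of -29.3 kcal/mol in electronic energy and of -12.4 kcal/mol in free energy: its correction is +16.9 kcal/mol. The entropy term alone comes to +13.7 kcal/mol: the product is one molecule where two moved and turned freely, and that motion is now vibration; beside the entropy term stands +3.2 kcal/mol of zero-point energy and thermal enthalpy. For the 22,021 computed steps of whatever class in which two molecules become one, the largest with 28 non-hydrogen atoms, the median of the corrections is +18.1 kcal/mol and four in five fall between +16.1 kcal/mol and +19.7 kcal/mol; for a step whose class is not counted, that gives: electronic reaction energy plus 18.1 kcal/mol, margin 2.0 kcal/mol. The margin is too narrow for some kinds of joining, though, whose correction is only about 15 kcal/mol. Counting this class alone, 69 steps give a median correction of +17.5 kcal/mol, four in five between +15.9 kcal/mol and +18.8 kcal/mol; this step lies inside that range. The reaction energy in free energy of a further step of this class is estimated by its electronic reaction energy plus 17.5 kcal/mol, the margin being 1.6 kcal/mol, that range's farthest reach from its median; a margin here is on the correction alone, not on the reaction energy's own accuracy. For this step the count of molecules alone leads to -11.2 kcal/mol, the calculation to -12.4 kcal/mol: a gap of 1.2 kcal/mol, inside the count's margin of 2.0 kcal/mol. With the class's median instead, -29.3 kcal/mol plus 17.5 kcal/mol makes -11.8 kcal/mol, 0.6 kcal/mol away from the computed -12.4 kcal/mol, inside the class's margin of 1.6 kcal/mol; of the two the class's rule lands nearer. With the geometries unchanged, a better level, ωB97M-V/def2-TZVP, gives this step an electronic reaction energy of -38.0 kcal/mol.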